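Look at the board: `C1CC1[C:4]#[N+:3][O-:7].CO[C:8]#[CH:9]>>CO[c:8]1[c:4](C2CC2)[n:3][o:7][cH:9]1`. What sits on the reacting atoms? A cyclopropyl ring sits on C4, which is triply bonded to N3, and N3 carries O7. N3 has the formal plus charge and O7 the formal minus. On the other partner a methoxy group sits on C8, and C9 carries a hydrogen. Two bonds form, C4-C8 and O7-C9, and the product holds them in a five-membered ring.

As drawn, from left to right, this step is a 1,3-dipolar cycloaddition of a nitrile oxide to an alkyne.

What would you expect from the structures alone? The forecaster reasoned that the methoxy group pushed electron density onto C9. C9 should then be the nucleophilic end of the alkyne and C8 the electrophilic end. The forecaster expected O7 to act as the nucleophilic end of the dipole and C4 as the electrophilic end. The forecaster mistook the drawn pairing for a polarity match that should lower the barrier somewhat; in fact it is a mismatch, joining nucleophilic O7 to nucleophilic C9 and electrophilic C4 to electrophilic C8. The forecaster thought the cyclopropyl group should not change the barrier much. It expected distortion of the linear alkyne to cost energy, but it reasoned that the supposed polarity match should compensate. On the energy of the whole step, the forecaster reasoned that two pi bonds would be traded for two sigma bonds. It expected the new ring to gain aromatic stabilization and the nitrile oxide to lose its high-energy dipolar character. The methoxy group should add a little through conjugation.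

So how high is the climb? One convention covers what comes next: unless something else is named, barriers are counted from the separated molecules and given in electronic energy, in the gas phase, at ωB97M-V/def2-TZVP//B3LYP-D3(BJ)/def2-SVP. The climb to the saddle point comes out as a barrier of 15.0 kcal/mol at ωB97M-V/def2-TZVP//B3LYP-D3(BJ)/def2-SVP in the gas phase, in electronic energy, above the separated molecules. The blind forecast of 12.0 kcal/mol for the barrier in electronic energy above the separated molecules at ωB97M-V/def2-TZVP//B3LYP-D3(BJ)/def2-SVP in the gas phase turned out 3.0 kcal/mol too low.

Is that the one number to quote? The two partners can also settle into a complex, and that minimum is a starting point of its own. The same saddle point then has a barrier of 20.1 kcal/mol at ωB97M-V/def2-TZVP//B3LYP-D3(BJ)/def2-SVP in the gas phase, in electronic energy, above the complex of the two partners. How far apart do the two zeros lie? Counted from the complex of the two partners the barrier in electronic energy at B3LYP-D3(BJ)/def2-SVP in the gas phase is 6.4 kcal/mol higher than counted from the separated molecules. One caution: in a basis of this size each partner borrows the other's basis functions once the two are close, which lowers the complex and the transition state by a few kcal/mol against the separated molecules (basis-set superposition).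

Now, what does the method do to the number? Keeping the structures of the saddle point and of the minima on both sides as B3LYP-D3(BJ)/def2-SVP gave them, the barrier in electronic energy above the separated molecules in the gas phase is 10.8 kcal/mol at B3LYP-D3(BJ)/def2-SVP, 9.1 kcal/mol at B3LYP-D3(BJ)/6-31G(d), 14.2 kcal/mol at M06-2X/6-31G(d) and 15.0 kcal/mol at ωB97M-V/def2-TZVP. Take the shifts one at a time. From B3LYP-D3(BJ)/def2-SVP to B3LYP-D3(BJ)/6-31G(d)//B3LYP-D3(BJ)/def2-SVP the barrier, counted from the separated molecules, falls by 1.7 kcal/mol; both barriers are in electronic energy in the gas phase. And with the other functional? From B3LYP-D3(BJ)/def2-SVP to M06-2X/6-31G(d)//B3LYP-D3(BJ)/def2-SVP the barrier, counted from the separated molecules, rises by 3.4 kcal/mol; both barriers are in electronic energy in the gas phase.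

What happens once a continuum replaces the gas? You have two media here, each with two models. At B3LYP-D3(BJ)/def2-SVP, in electronic energy, a conductor-like polarizable continuum model of acetonitrile in place of the gas phase raises the barrier, counted from the separated molecules, by 2.6 kcal/mol; at B3LYP-D3(BJ)/def2-SVP, in electronic energy, the SMD (solvation model based on density) continuum model of acetonitrile in place of the gas phase raises the barrier, counted from the separated molecules, by 2.3 kcal/mol. Now the second medium. At B3LYP-D3(BJ)/def2-SVP, in electronic energy, a conductor-like polarizable continuum model of toluene in place of the gas phase raises the barrier, counted from the separated molecules, by 1.4 kcal/mol; at B3LYP-D3(BJ)/def2-SVP, in electronic energy, the SMD (solvation model based on density) continuum model of toluene in place of the gas phase raises the barrier, counted from the separated molecules, by 1.7 kcal/mol.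

Where does the step lead? The two sides differ by a reaction energy of -87.6 kcal/mol at ωB97M-V/def2-TZVP//B3LYP-D3(BJ)/def2-SVP in the gas phase, in electronic energy, between the separate, relaxed molecules of the two sides. The blind forecast of -70.0 kcal/mol for the reaction energy in electronic energy between the separate, relaxed molecules of the two sides at ωB97M-V/def2-TZVP//B3LYP-D3(BJ)/def2-SVP in the gas phase turned out 17.6 kcal/mol too high. The path has a reaction energy of -82.6 kcal/mol at ωB97M-V/def2-TZVP//B3LYP-D3(BJ)/def2-SVP in the gas phase, in electronic energy, between the minima at the two ends of the path. It also has a reaction energy of -78.7 kcal/mol at B3LYP-D3(BJ)/def2-SVP in the gas phase, in electronic energy, between the minima at the two ends of the path.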